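The bonds at issue in `O/[CH:1]=[CH:2]/O.C[C:3](N)=[O:5]>>C[C@@:3]1(N)[O:5][C@H:2](O)[C@H:1]1O` are C3-C1, O5-C2, C2-C1 and C3-O5. Sorted by what happens to the bonds, this step stands with steps that start from two molecules, from a public data set, recomputed alike, in which likewise a carbon-carbon bond forms, a carbon-oxygen bond forms, a carbon-carbon double bond becomes a single bond and a carbon-oxygen double bond becomes a single bond. The sorting looks at the changing bonds and at which of them share an atom, at nothing beyond in the molecules; the members hold up to 10 non-hydrogen atoms. The alkene `O/[CH:1]=[CH:2]/O` has C1 and C2 joined by a double bond, and each of these carbons carries one hydroxyl group and one hydrogen, the two hydroxyl groups standing on opposite sides of the double bond as drawn. The second molecule, `C[C:3](N)=[O:5]`, is acetamide: C3 is its carbonyl carbon, double-bonded to O5, and it also carries a methyl group and an amino group. O5 is bonded to C3 alone. Two bonds form between the molecules, C3-C1 and O5-C2. C2-C1 drops to a single bond, and C3-O5 drops to a single bond. Every atom of both molecules ends up in the one product, `C[C@@:3]1(N)[O:5][C@H:2](O)[C@H:1]1O`, whose new feature is a four-membered ring of three carbons and one oxygen, running C3, O5, C2, C1. C3 now bears the methyl group and the amino group besides its two ring bonds, C2 and C1 each bear a hydroxyl group and a hydrogen, and O5 links C3 to C2. All three ring carbons are stereocentres as drawn. Electronic energies in the gas phase, barriers from the separated molecules; both levels on geometries from B3LYP-D3(BJ)/def2-SVP. -6.0 kcal/mol: by so much this step's barrier moves from B3LYP/def2-SVP, 57.2 kcal/mol, to B3LYP-D3(BJ)/def2-SVP, 51.2 kcal/mol. For that change the class's median is -5.7 kcal/mol over 193 steps computed alike; eight of ten lie between -7.1 kcal/mol and -4.8 kcal/mol; this step lies inside that span. A next step of this class computed alike: its barrier at B3LYP/def2-SVP plus the class's median, give or take 1.4 kcal/mol, is what to expect at B3LYP-D3(BJ)/def2-SVP: it held in eight of ten or more of these steps. This step's own barriers, 57.2 kcal/mol at B3LYP/def2-SVP and 51.2 kcal/mol at B3LYP-D3(BJ)/def2-SVP, differ by 6.0 kcal/mol; adding the median gives 51.5 kcal/mol and leaves 0.3 kcal/mol: within the allowance. The 193 steps counted include this step.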